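Two bonds have to be made in the reaction `c1ccc([C:6]#[N+:7][S-:4])cc1.CC(C)(C)[C:2]#[CH:8]>>CC(C)(C)[c:2]1[s:4][n:7][c:6](-c2ccccc2)[cH:8]1`: C6-C8 and S4-C2, and none has to be broken outright. C6-N7 and C8-C2 are triple bonds on the left, and on the right both stand inside the new ring. As drawn, from left to right, this step is a 1,3-dipolar cycloaddition of a nitrile sulfide to an alkyne. The left-hand molecule is a chain of three atoms, S4, N7 and C6, with the formal negative charge on S4, the formal positive charge on N7 and a phenyl group on C6. The right-hand molecule is a terminal alkyne: C2 carries the tert-butyl group and C8 carries the one hydrogen of the triple bond. The two ends of the chain each have to reach one carbon of the alkyne: S4 goes to C2, the carbon with the tert-butyl group, and C6 goes to C8, the carbon with the hydrogen. The drawn product is a five-membered ring of one sulfur, one nitrogen and three carbons, with the phenyl and tert-butyl groups on two different ring carbons and a hydrogen on the third. What remains open concerns the path from these reactants to this ring. Two conventions apply to everything below. What follows is electronic energy at B3LYP-D3(BJ)/def2-SVP in the gas phase, with each barrier counted from the complex of the two partners, wherever nothing else is named. Bond orders are Wiberg bond orders in the IAO basis. Where does the transition state lie? The transition state comes at 20% of the stretch of the path in which the bonds change. How high is that saddle point? The calculation gives a 14.0 kcal/mol barrier at B3LYP-D3(BJ)/def2-SVP in the gas phase, in electronic energy, above the complex of the two partners. Beside it stands a 17.0 kcal/mol barrier at ωB97M-V/def2-TZVP//B3LYP-D3(BJ)/def2-SVP in the gas phase, in electronic energy, above the complex of the two partners. Judged by the forming bonds, is that transition state early or late? Early or late is judged here by the bond orders: on average the two forming bonds have come 18% of their way at the transition state (early under 40%, late over 60%), which makes it early; the place on the way, in per cent of the stretch, is a second measure. The atoms to watch along the path are C6 with C8, and S4 with C2. 25% of the way along the stretch of the path in which the bonds change, the electronic energy at B3LYP-D3(BJ)/def2-SVP in the gas phase lies 13.4 kcal/mol above the complex of the two partners; C6-C8 measures 2.15 Å (bond order 0.35), S4-C2 measures 2.87 Å (0.25). Then the same two pairs of atoms, C6 with C8 and S4 with C2, come up again. 100% of the way along that stretch, the energy lies at -61.4 kcal/mol; C6-C8 measures 1.46 Å (bond order 1.18), S4-C2 measures 1.88 Å (1.08). At 100% of that stretch the path is not yet at its end: the energy there lies 11.8 kcal/mol above the minimum at the product end of the path. The step has a reaction energy of -73.2 kcal/mol at B3LYP-D3(BJ)/def2-SVP in the gas phase, in electronic energy, between the minima at the two ends of the path.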